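Question: what is the barrier of the step `C[C:9]1=[C:4](c2ccco2)[CH2:2][C:6](=[O:8])[CH2:7]1>>C[C:9]([C:4](c1ccco1)=[CH2:2])=[CH2:7].[C-:6]#[O+:8]`, and from what is it counted?

The reactant has a ring of five carbon atoms, with a furan ring as a substituent. C6 is the ketone carbon, double-bonded to O8, and its neighbours in the ring are the two methylene groups C2 and C7. C2 is joined to C4, which bears the furan ring. C7 is joined to C9, which bears the methyl group. C4 and C9 are linked by the ring double bond. Across the arrow, C2-C6 and C7-C6 break, and C6 leaves with O8 as carbon monoxide. C6-O8 rises to a triple bond, C2-C4 and C9-C7 rise to double bonds, and C4-C9 drops to a single bond.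

As drawn, from left to right, this step is a cheletropic loss of carbon monoxide from a cyclic ketone to a diene.

How high is the saddle point of this step, where does the count start, and how does the number move with the level of theory and with the medium? Barriers are counted from the reactant at its lowest located minimum; unless something else is named they are given in electronic energy, in the gas phase, at ωB97M-V/def2-TZVP//B3LYP-D3(BJ)/def2-SVP. On that convention the step has a 59.7 kcal/mol barrier in electronic energy above the reactant at its lowest located minimum at ωB97M-V/def2-TZVP//B3LYP-D3(BJ)/def2-SVP in the gas phase.

The count can also start at the minimum that the path itself reaches at its reactant end. From there the calculation finds a 59.7 kcal/mol barrier in electronic energy above the minimum at the reactant end of the path at ωB97M-V/def2-TZVP//B3LYP-D3(BJ)/def2-SVP in the gas phase.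

Now the level of theory, with the geometries left untouched. With the saddle point and the minima on both sides kept as optimised at B3LYP-D3(BJ)/def2-SVP, the barrier in electronic energy above the reactant at its lowest located minimum in the gas phase comes to 58.1 kcal/mol at B3LYP-D3(BJ)/def2-SVP, 57.3 kcal/mol at B3LYP/6-31G(d), 58.8 kcal/mol at M06-2X/6-31G(d), 62.8 kcal/mol at ωB97X-D/6-311+G(d,p) and 59.7 kcal/mol at ωB97M-V/def2-TZVP. Each of these levels can then be set against the level of the geometries themselves. First, in electronic energy in the gas phase, the change from B3LYP-D3(BJ)/def2-SVP to B3LYP/6-31G(d)//B3LYP-D3(BJ)/def2-SVP moves the barrier, counted from the reactant at its lowest located minimum, by 0.7 kcal/mol, which counts as about the same. Second, in electronic energy in the gas phase, the change from B3LYP-D3(BJ)/def2-SVP to M06-2X/6-31G(d)//B3LYP-D3(BJ)/def2-SVP moves the barrier, counted from the reactant at its lowest located minimum, by 0.7 kcal/mol, which counts as about the same. Third, in electronic energy in the gas phase, the change from B3LYP-D3(BJ)/def2-SVP to ωB97X-D/6-311+G(d,p)//B3LYP-D3(BJ)/def2-SVP raises the barrier, counted from the reactant at its lowest located minimum, by 4.8 kcal/mol.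

The medium comes last, with two continuum treatments for each of two solvents. For the first solvent, going from the gas phase to a conductor-like polarizable continuum model of toluene at B3LYP-D3(BJ)/def2-SVP, in electronic energy, raises the barrier, counted from the reactant at its lowest located minimum, by 1.3 kcal/mol, and going from the gas phase to the SMD (solvation model based on density) continuum model of toluene at B3LYP-D3(BJ)/def2-SVP, in electronic energy, raises the barrier, counted from the reactant at its lowest located minimum, by 3.3 kcal/mol. For the second solvent, going from the gas phase to a conductor-like polarizable continuum model of acetonitrile at B3LYP-D3(BJ)/def2-SVP, in electronic energy, raises the barrier, counted from the reactant at its lowest located minimum, by 2.2 kcal/mol, and going from the gas phase to the SMD (solvation model based on density) continuum model of acetonitrile at B3LYP-D3(BJ)/def2-SVP, in electronic energy, raises the barrier, counted from the reactant at its lowest located minimum, by 4.1 kcal/mol.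

Where does the step lead? The step has a reaction energy of 27.3 kcal/mol in electronic energy between the minima at the two ends of the path at ωB97M-V/def2-TZVP//B3LYP-D3(BJ)/def2-SVP in the gas phase. The path shows a reaction energy of 33.2 kcal/mol in electronic energy between the minima at the two ends of the path at B3LYP-D3(BJ)/def2-SVP in the gas phase.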